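The forecaster has the structures on the board, the bonds that change, the level and the medium; it has no energy and no length from the calculation. We write up what it sees: `ONC([C@@]1(F)[C@H](c2ccc(cc2)-c2[n:3][c:7]c(cn2)OC[CH:4]=[CH2:2])[C@H]1c1ccccc1)=O>>c1(ccc(cc1)[C@@H]1[C@@H](c2ccccc2)[C@]1(C(=O)NO)F)-c1ncc2[c:7]([n:3]1)[CH2:2][CH:4]CO2`. In kind, the step is a closure of a six-membered ring by an aryl radical on an allyl group.

Let us read the drawing together. In the reactant C7 is a ring carbon between N3 and the oxygen-bearing ring carbon, and it bears no hydrogen. The allyl group hangs from that oxygen, with C4 and C2 as its alkene carbons and C2 as the methylene end. In the product C7 and C2 are bonded, so C2-C7 is the new bond, C2-C4 turns into a single bond, and the unpaired electron sits on C4. The new ring runs through C7, the oxygen-bearing ring carbon, the oxygen, the methylene carbon next to it, C4 and C2.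

The forecaster expected a strongly exothermic step with an early transition state, since the new carbon-carbon bond would be strong. The forecaster argued that the ring nitrogen should make the radical centre more electrophilic. It expected attack at the unsubstituted alkene end to be intrinsically easy. The cost would come from geometry, with the short tether twisting the allyl group and giving up some conjugation between the oxygen and the ring. The forecaster expected the tether to bring C2 near the plane of the pyrimidine, with a reasonable angle of attack on the alkene. It expected the distant cyclopropane, fluorine and hydroxamic acid groups to have almost no effect. The forecaster expected the barrier to come from that geometric cost; it expected the forming C2-C7 bond to be long at so early a transition state.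

Now we turn to the calculation. The source of both energies and geometries is the neural network potential OrbMol v2. Counting starts at the reactant-side minimum, in gas-phase electronic energy.

We begin with the height of the climb. The calculation shows a barrier of 9.3 kcal/mol. The blind forecast of 8.0 kcal/mol for the barrier lay 1.3 kcal/mol too low. The step as a whole comes with a -33.3 kcal/mol reaction energy between the minima at either end. The path started from one initial conformer.

On the board we now set the three pictures side by side, bond by bond. The alkene bond shows C2-C4 at 1.32 Å in the path's first minimum, then a C2-C4 distance of 1.35 Å at the saddle, then a C2-C4 distance of 1.48 Å at the path's product end. In the pyrimidine ring we read an N3-C7 distance of 1.27 Å at the reactant end, then an N3-C7 distance of 1.29 Å at the saddle point, then an N3-C7 distance of 1.33 Å at the path's product end. For the forming bond we have C2-C7 of length 1.50 Å at the product end, and beside it a C2-C7 distance of 2.27 Å in the transition structure. The guess of 2.30 Å for C2-C7 lay 0.03 Å too long. The potential approximates ωB97M-V with def2-TZVPD.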